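I begin with what the forecaster could see: the two drawn structures, the list of changing bonds, the method and the medium. It saw no energy, no length, no bond order. I keep to the same view for now.

The reaction is `C/[N:2]=[C:7](/C)[N:8](C)[CH2:9]N>>C[N:2](/[C:7](C)=[N:8]/C)[CH2:9]N`. In the reactant C9 is bonded to N8, and N2 is double-bonded to C7. In the product C9 is bonded to N2, and N8 holds the double bond to C7. C9-N2 forms. C9-N8 breaks. C7-N2 drops to a single bond. N8-C7 rises to a double bond. The reacting atoms N2, C7, N8 and C9 make a ring of four at the saddle point. C9 also carries an amino group.

Now the forecaster's reasoning. The forecaster mistook the two sides, which are drawn as Z and E isomers, for the same molecule, since each nitrogen of the amidine unit bears a methyl group. It therefore expected C9 to bridge N2 and N8 at equal distances, and it guessed a central transition state. The forecaster thought that a shift of a saturated carbon between two nitrogens should be costly. It reasoned that the amino group on C9 could take up positive charge there, while the amidine part would share negative charge over both nitrogens. The forecaster argued that the gas phase would give no support to separated charge, so the barrier should stay well above zero but below that of an unassisted alkyl shift. The forecaster pictured both partial bonds as stretched, because the nitrogen lone pairs should point poorly at C9 in a four-membered ring.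

I turn to the geometry. The calculation gives lengths of 2.43 Å for C9-N2 and 2.39 Å for C9-N8 at the transition state. For the bond orders I need a convention: bond orders are Wiberg bond orders in the IAO basis and charges are IAO charges, at B3LYP-D3(BJ)/def2-SVP on the data set's geometries. The calculation then gives C9-N2 with a bond order of 0.23 at the transition state and C9-N8 with a bond order of 0.25. Inside the amidine unit it gives N8-C7 with a bond order of 1.45 and C7-N2 with a bond order of 1.49. On how far the two have come: on average the two forming and breaking bonds stand at 49% of their change in bond order. The charges come out as C9 with a charge of -0.01 e, N8 with a charge of -0.44 e and N2 with a charge of -0.43 e.

Now I need energies, and a convention comes with them: what follows is electronic energy at B3LYP-D3/TZVP in the gas phase wherever nothing else is named, with each barrier counted from the reactant as the data set optimised it on its own. The RGD1 data set reports no path followed from this saddle point at a DFT level; it assigned the saddle point to this reaction with a trained classifier; the energies, at B3LYP-D3/TZVP, are the set's own, and the bond orders and charges are ours, at B3LYP-D3(BJ)/def2-SVP on the set's geometries. The calculation gives a 54.8 kcal/mol barrier in electronic energy at B3LYP-D3/TZVP in the gas phase (above the reactant as the data set optimised it on its own). Between the two sides it gives a 0.0 kcal/mol reaction energy in electronic energy at B3LYP-D3/TZVP in the gas phase (between the molecules of the two sides, each as the data set optimised it on its own). For the way back it gives a reverse barrier of 54.8 kcal/mol in electronic energy at B3LYP-D3/TZVP in the gas phase (above the product as the data set optimised it on its own).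

I go through the verdicts one by one. On the position of the saddle point: the blind forecast that the transition state would be central holds: the transition state is central. On the forming bond: the blind forecast of 2.05 Å for C9-N2 at the transition state was 0.38 Å too short. On the breaking bond: the forecast of 2.05 Å for C9-N8 was 0.34 Å too short. On the barrier: the blind forecast of 34.0 kcal/mol for the barrier in electronic energy at B3LYP-D3/TZVP in the gas phase (above the reactant as the data set optimised it on its own) was 20.8 kcal/mol too low.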